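Which bonds have to be made and broken when this molecule loses its nitrogen atoms, `CC(=O)c1ccc([C@H:9]2[CH:5]=[CH:8][CH2:3][N:4]=[N:7]2)cc1>>CC(=O)c1ccc(/[CH:9]=[CH:5]\[CH:8]=[CH2:3])cc1.[N:4]#[N:7]`?

The step drawn here, read from left to right, is a retro-Diels-Alder loss of dinitrogen from a 3,6-dihydropyridazine to a diene.

Two bonds break, C9-N7 and C3-N4. C9-C5 rises to a double bond, C8-C3 rises to a double bond, and C5-C8 drops to a single bond, while N4-N7 rises from a double to a triple bond.

Now look at what carries these bonds. The reactant is a six-membered ring, closed by C9, C5, C8, C3, N4 and N7 in that sequence, with a double bond between C5 and C8 and another between N4 and N7. C9 is a stereocentre: it carries one hydrogen, a bond to N7, a bond to C5, and a phenyl ring that bears an acetyl group in the para position. C3 is a methylene carbon, bonded to C8 and N4. N4 and N7 carry no substituents.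

Once C9-N7 and C3-N4 are broken, the ring is open: N4 and N7 leave as dinitrogen, and C9, C5, C8 and C3 form an open chain. In that diene, C3 is a methylene end and C9 holds the phenyl ring and one hydrogen. As drawn, the phenyl ring on C9 and C8 on C5 stand cis across C9-C5.

The structures are the gas-phase ones throughout, and a solvent model is laid on them in single-point calculations; the level is B3LYP-D3(BJ)/def2-SVP throughout, and the kind of energy is electronic; a barrier is counted from the reactant at its lowest located minimum.

This step's barrier stands at 8.3 kcal/mol in the gas phase and at 10.4 kcal/mol in a conductor-like polarizable continuum model of acetonitrile, and the shift is +2.1 kcal/mol.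

Looking at all 345 counted steps of this class, the shifts centre on a median of +1.9 kcal/mol, with eight of ten inside +0.8 kcal/mol to +2.3 kcal/mol; this step, itself counted, lies within that span.

If a further step of this class is in question, to get the barrier in the conductor-like model of acetonitrile, add 1.9 kcal/mol to the one in the gas phase, the margin being 1.1 kcal/mol (so far does the span reach from its median); the margin takes up the spread of the shift: how near a continuum model comes to a real solvent is another matter; more than half of the median shift is margin here (1.1 kcal/mol of 1.9 kcal/mol): the direction carries to a further step, the size much less so.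

On the present step 8.3 kcal/mol plus 1.9 kcal/mol comes out at 10.2 kcal/mol, beside 10.4 kcal/mol computed in the conductor-like model of acetonitrile, so that 0.2 kcal/mol lies between the two, inside the margin; without the 1.9 kcal/mol of the rule the gap is 2.1 kcal/mol.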